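In `CO[Si](OC)(OC)[C:5](/[CH:6]=[CH:3]\[CH:4]=[CH2:1])=[O:7]>>CO[Si](OC)(OC)[C:5]1=[CH:6][CH:3]=[CH:4][CH2:1][O:7]1` one bond has to be made, C1-O7, and the five bonds of the chain that runs between those two atoms change their order.

As drawn, from left to right, this step is a 6 pi electrocyclic ring closure.

What is the molecule on the left? It is an open chain of six heavy atoms, in the order C1, C4, C3, C6, C5, O7. C1 is a methylene end, doubly bonded to C4. C4 and C3 each carry one hydrogen and are joined by a single bond. C3 is doubly bonded to C6, which also carries one hydrogen, and this double bond is drawn cis, with C4 and C5 on the same side of it. C5 is a carbonyl carbon, doubly bonded to O7 and singly bonded to C6 and to silicon.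

What sits at the reacting atoms besides the chain? Silicon bears three methoxy groups, and this trimethoxysilyl group is the one substituent of the chain, on C5. C1 has its two hydrogens, and O7 has C5 as its one partner.

How does each bond of the chain change? C1-O7 forms and closes the chain. C1-C4 drops to a single bond, C3-C6 drops to a single bond, and C5-O7 drops to a single bond. C4-C3 rises to a double bond, and C6-C5 rises to a double bond. Every hydrogen stays on its carbon, and silicon stays on C5.

What is new in the product? It is a six-membered ring holding one oxygen and two carbon-carbon double bonds. O7 is now an ether oxygen, C1 is a ring methylene, and C5 carries the trimethoxysilyl group on a ring double bond.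

In this class one molecule passes through the saddle point; level, geometries and harmonic frequencies: B3LYP-D3(BJ)/def2-SVP; an ideal gas, 298.15 K, 1 atm; barriers count from the reactant at its lowest located minimum. The Gibbs free energy of activation is the electronic barrier plus the changes in zero-point energy and thermal enthalpy, plus the entropy term, which is minus the temperature times the change in entropy. A correction of +2.0 kcal/mol leads from 15.7 kcal/mol in electronic energy to 17.7 kcal/mol in free energy. By itself the entropy term is +2.8 kcal/mol: on one molecule's way to the saddle point, translation and nearly all rotation stay as they were. 173 reactions of the class are counted: their median correction is +0.8 kcal/mol, and four of five run from 0.0 kcal/mol to +1.3 kcal/mol; here it lies over that range. A margin of 0.8 kcal/mol around the electronic barrier plus 0.8 kcal/mol took in at least four in five of these reactions: keep it for a further reaction. Here: 16.5 kcal/mol by the sum, 17.7 kcal/mol by the calculation: 1.2 kcal/mol apart, outside the margin.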